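`C[C:5]1=[C:3](C2CCCC2)[CH2:6]O[CH2:9]1`

Three bonds have to be made or broken, H6-H9, H6-C6 and C9-H9, in this reaction: `C[C:5]1=[C:3](C2CCCC2)[CH2:6]O[CH2:9]1>>C[c:5]1[c:3](C2CCCC2)[cH:6]o[cH:9]1.[H][H]`. The step drawn here, read from left to right, is a loss of dihydrogen from a five-membered ring (a 1,4-elimination across the ring). The left side holds one molecule, a dihydrofuran, whose ring has five atoms, one of them oxygen. The right side holds two molecules, a furan and dihydrogen. In the starting ring, C3 and C5 carry the double bond. Neither of these two carbons has a hydrogen on it: C3 bears a cyclopentyl group and C5 bears a methyl group. C6 and C9 are the two methylene carbons of the ring, with H6 one of the pair on C6 and H9 one of the pair on C9. C6 and C9 are not bonded to each other, so the new bond has to join hydrogens from two separate carbons. H6-H9 is the new bond. H6-C6 breaks and C9-H9 breaks, and each of these two carbons ends up with one hydrogen. Writing the furan with localised double bonds makes the rest of the bookkeeping plain to a bench chemist: C6-C3 rises to a double bond, C5-C9 rises to a double bond, and C3-C5 drops to a single bond. Energies, geometries and harmonic frequencies alike come from B3LYP-D3(BJ)/def2-SVP, gas phase; throughout this class one molecule becomes two; both reaction energies are taken between the separate, relaxed molecules of the two sides, the reactant side's energy being taken off the product side's; free energies are for ideal gases at 298.15 K, each species at 1 atm. This step's reaction energy is 14.1 kcal/mol in electronic energy and 0.0 kcal/mol in free energy: a correction of -14.1 kcal/mol. -8.0 kcal/mol is the entropy term by itself: splitting one molecule into two trades vibration for translation and rotation; the remaining -6.1 kcal/mol of the correction comes from zero-point energy and thermal enthalpy. Leaving the class aside and counting all 8,144 computed steps in which one molecule becomes two, none larger than 24 non-hydrogen atoms, the corrections have their median at -15.1 kcal/mol; -17.1 kcal/mol to -13.3 kcal/mol holds four in five; without a class to go by, the estimate is the electronic reaction energy less 15.1 kcal/mol, give or take 2.0 kcal/mol. That margin comes from the steps counted, most of which lose a small molecule, and does not hold for every class: many steps that split a molecule take off about 18 kcal/mol. Narrowed to this class (210 counted steps) the median correction is -14.7 kcal/mol and four in five fall between -15.8 kcal/mol and -14.0 kcal/mol; this step lies inside that range. With the class known, take 14.7 kcal/mol off a further step's electronic reaction energy to get the one in free energy, with a margin of 1.1 kcal/mol (how far that range reaches from its median); both margins are on the correction between the two kinds of energy, neither on the level's own error. On this step the coarser rule gives -1.0 kcal/mol against 0.0 kcal/mol computed: 1.0 kcal/mol apart, inside the coarser rule's margin of 2.0 kcal/mol. Worked with the class's median, 14.1 kcal/mol less 14.7 kcal/mol comes to -0.6 kcal/mol, 0.6 kcal/mol from the computed 0.0 kcal/mol, inside the class's margin of 1.1 kcal/mol; here the class's rule comes nearer.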